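A: Read the two reactants side by side: `CC(C)O/[CH:2]=[CH:3]\[CH2:1][O:5][C:6]#[N:9]` and `CC/[CH:2]=[CH:3]\[CH2:1][O:5][C:6]#[N:9]`. In each, C2 and C3 share the double bond, C1 stands on C3 and carries O5, and O5 carries the cyano group of C6 and N9.

B: Where does the one change sit?

A: On C2 itself, a reacting atom. One member has an isopropoxy group there, the other an ethyl group. The step as drawn for the isopropoxy member is `CC(C)O/[CH:2]=[CH:3]\[CH2:1][O:5][C:6]#[N:9]>>CC(C)O[C@@H:2]([CH:3]=[CH2:1])[N:9]=[C:6]=[O:5]`. N9-C2 forms and O5-C1 breaks, while C1-C3 and O5-C6 rise to double bonds, C3-C2 drops to a single bond and C6-N9 drops from a triple to a double bond. At the transition state the reacting atoms form a ring of six atoms.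

B: What would one expect from the structures alone?

A: From the structures one would expect positive character to build up on the allyl fragment at C1 and C2. The forecaster reasoned that an alkoxy oxygen on C2 should stabilise that character strongly. An ethyl group should do so to a much smaller degree. The forecaster judged that the oxygen spacer would keep the isopropyl part away from the forming bond. The forecaster concluded that the isopropoxy member would have the lower barrier, and it guessed a definite size for the gap. Here the level is ωB97M-V/def2-TZVP//B3LYP-D3(BJ)/def2-SVP in the gas phase, energies are told in electronic energy and a barrier is measured from the reactant at its lowest located minimum, save where something else is named. The blind forecast that the isopropoxy member would have the lower barrier holds: the barrier in electronic energy above the reactant at its lowest located minimum at ωB97M-V/def2-TZVP//B3LYP-D3(BJ)/def2-SVP in the gas phase for the isopropoxy member, 13.1 kcal/mol, is lower than that for the ethyl member, 19.1 kcal/mol. On the size of the gap, the blind forecast of 4.0 kcal/mol for the gap by which the isopropoxy member would lie below the other, both barriers taken in electronic energy above the reactant at its lowest located minimum at ωB97M-V/def2-TZVP//B3LYP-D3(BJ)/def2-SVP in the gas phase, came out 2.0 kcal/mol too small, which counts as a hit.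

B: Put the two members on one scale for me.

A: In the calculation, the barrier in electronic energy above the reactant at its lowest located minimum at ωB97M-V/def2-TZVP//B3LYP-D3(BJ)/def2-SVP in the gas phase of the ethyl member lies 6.0 kcal/mol above that of the isopropoxy member.

B: Now bond by bond. The group sits on C2, the atom of the new bond. How does N9-C2 stand at the two transition states?

A: Bond orders are Wiberg bond orders in the IAO basis, at B3LYP-D3(BJ)/def2-SVP. As a distance, N9-C2 at the transition state of the ethyl member, 2.48 Å, is shorter than that bond at the transition state of the isopropoxy member, 2.71 Å. As a bond order, the share of its change in bond order that N9-C2 has made at the transition state of the isopropoxy member, 9%, is smaller than that at the transition state of the ethyl member, 16%.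

B: And the bond that breaks, O5-C1?

A: The two members are about the same in the O5-C1 distance and the share of its change in bond order that O5-C1 has made, all at the transition state.

B: How do the two reacting bonds stand against each other inside each member?

A: At the transition state of the isopropoxy member, N9-C2 is less advanced than O5-C1, and O5-C1 is further along than N9-C2 at the transition state of the ethyl member. On the place along the path, the transition state is early in both members.

B: Where does the step end?

A: It ends at `C=C[C@@H](N=C=O)OC(C)C` and `C=C[C@@H](CC)N=C=O`. For these two, the reaction energy in electronic energy between the reactant and the product, each at its lowest located minimum at ωB97M-V/def2-TZVP//B3LYP-D3(BJ)/def2-SVP in the gas phase for the isopropoxy member, -23.0 kcal/mol, is higher than that for the ethyl member, -26.8 kcal/mol.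

B: Does the N9-C2 distance at the transition state go along with the barrier here?

A: In this pair the lower barrier in electronic energy above the reactant at its lowest located minimum at ωB97M-V/def2-TZVP//B3LYP-D3(BJ)/def2-SVP in the gas phase goes with the longer N9-C2 distance at the transition state.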